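`C/[N+:7]([O-:3])=[CH:5]/c1ccc(Cl)cc1.CS[C:4]#[C:8]C`

Bonds to make: C5-C8 and O3-C4, in the step `C/[N+:7]([O-:3])=[CH:5]/c1ccc(Cl)cc1.CS[C:4]#[C:8]C>>CS[C:4]1=[C:8](C)[C@H:5](c2ccc(Cl)cc2)[N:7](C)[O:3]1`. The step drawn here, read from left to right, is a 1,3-dipolar cycloaddition of a nitrone to an alkyne. Two bonds form and none is drawn as breaking. C5-N7 drops to a single bond. On the left it is drawn double, with the formal plus charge on N7 and the formal minus charge on O3. C8-C4 is drawn triple on the left and double on the right. N7-O3 is drawn single on both sides.

Now the groups. C5 bears one hydrogen and the para-chlorophenyl ring, and N7 bears a methyl group. In the alkyne, C4 carries the methylthio group and C8 a methyl group. The two alkyne carbons are different ends: C8 bonds to C5, and C4 bonds to O3. The product `CS[C:4]1=[C:8](C)[C@H:5](c2ccc(Cl)cc2)[N:7](C)[O:3]1` holds a five-membered ring. Going round it: O3, C4, C8, C5, N7, and back to O3. C4 and C8 are joined by a double bond inside that ring, the methylthio group stands on C4, the atom bonded to O3, and C5 is a stereocentre as drawn. N7 carries three single bonds there and no formal charge.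

The path comes next, read from the nitrone and alkyne side. Convention for these notes: unless the sentence names something else, read every energy as electronic energy at B3LYP-D3(BJ)/def2-SVP in the gas phase and every barrier as measured from the complex of the two partners. Bond orders are Wiberg bond orders in the IAO basis. The two contacts to watch are C5-C8 and O3-C4. The point at 4% of the stretch of the path in which the bonds change has an electronic energy at B3LYP-D3(BJ)/def2-SVP in the gas phase of 13.7 kcal/mol above the complex of the two partners, with 2.63 Å for C5-C8 (bond order 0.06), 2.53 Å for O3-C4 (0.06).

Where does the transition state lie? 41% of the stretch of the path in which the bonds change lies before the transition state. How do C5-C8 and O3-C4 stand there? The point at 41% of the stretch of the path in which the bonds change has an electronic energy at B3LYP-D3(BJ)/def2-SVP in the gas phase of 23.0 kcal/mol above the complex of the two partners, with 2.15 Å for C5-C8 (bond order 0.36), 2.16 Å for O3-C4 (0.30). Is that early or late? Early or late is judged here by the bond orders: on average the two forming bonds have come 33% of their way at the transition state (early under 40%, late over 60%), which makes it early; the place on the way, in per cent of the stretch, is a second measure. How high is the barrier? The calculation gives a barrier that comes to 23.0 kcal/mol in electronic energy above the complex of the two partners at B3LYP-D3(BJ)/def2-SVP in the gas phase. Beside it stands a barrier that comes to 24.8 kcal/mol in electronic energy above the complex of the two partners at ωB97M-V/def2-TZVP//B3LYP-D3(BJ)/def2-SVP in the gas phase. Along the path the bonds change in one stage.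

Back to C5-C8 and O3-C4. The point at 98% of the stretch of the path in which the bonds change has an electronic energy at B3LYP-D3(BJ)/def2-SVP in the gas phase of 18.7 kcal/mol below the complex of the two partners, with 1.56 Å for C5-C8 (bond order 0.93), 1.47 Å for O3-C4 (0.94). The point at 98% of that stretch is not the path's end: its energy stands 12.7 kcal/mol above the minimum at the product end of the path. The whole step carries a reaction energy of -31.4 kcal/mol in electronic energy between the minima at the two ends of the path at B3LYP-D3(BJ)/def2-SVP in the gas phase.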